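The bonds at stake in `COC(=O)C[C:9]#[N+:4][S-:2].c1cncc([C:8]#[CH:1])c1>>COC(=O)C[c:9]1[n:4][s:2][cH:1][c:8]1-c1cccnc1` are C9-C8 and S2-C1, which have to be made, and the triple bonds C9-N4 and C8-C1, which have to give up bond order; no pair of atoms comes apart. As drawn, from left to right, this step is a 1,3-dipolar cycloaddition of a nitrile sulfide to an alkyne. The nitrile sulfide offers a chain of three reacting atoms, C9, N4 and S2. C9 is triple-bonded to N4, which carries the formal positive charge and bears S2, which carries the formal negative charge. C9 has no hydrogen: its remaining bond leads to a methylene group, and this group bears a methyl ester, so the ester carbonyl carbon stands two bonds from C9. The alkyne is a terminal one. C1 bears a hydrogen, and C8 bears a pyridine ring, attached through the ring carbon meta to the ring nitrogen. The reaction as drawn joins the two ends of the three-atom chain to the two alkyne carbons in one orientation: the carbon end, C9, bonds to the pyridine-bearing C8, and the sulfur end, S2, bonds to the hydrogen-bearing C1. N4 gains no new partner and remains between C9 and S2. The pyridine ring and the ester group take no part in the bond changes. New in the product is a neutral five-membered isothiazole ring, in which C9 bears the methylene group with its ester, C8 the pyridine ring and C1 its hydrogen, while S2 is bonded to N4 and C1. On geometries from B3LYP-D3(BJ)/def2-SVP throughout: electronic energies in the gas phase, with barriers from the complex of the two partners. The two molecules first bind to a complex that lies 11.8 kcal/mol below them at B3LYP-D3(BJ)/def2-SVP; from the separated molecules the saddle point stands at 1.5 kcal/mol: the barriers here count from the complex, where the climb starts. One caution: in a basis of this size each partner borrows the other's basis functions once the two are close, which lowers the complex and the transition state by a few kcal/mol against the separated molecules (basis-set superposition). At B3LYP-D3(BJ)/def2-SVP this step's barrier is 13.3 kcal/mol, at B3LYP-D3(BJ)/def2-TZVP 14.1 kcal/mol: a move by +0.8 kcal/mol. The class's own record, 363 steps computed alike: a median move of +0.5 kcal/mol, eight of ten from -0.4 kcal/mol to +1.0 kcal/mol: this step lies inside that span. The class's median move, +0.5 kcal/mol, is small: what counts on a next step of this class computed alike is the allowance: the barrier at B3LYP-D3(BJ)/def2-SVP with the median added came within 0.9 kcal/mol of the barrier at B3LYP-D3(BJ)/def2-TZVP in eight of ten or more of these steps. On this step itself 13.3 kcal/mol with the median added gives 13.8 kcal/mol, 0.3 kcal/mol from the 14.1 kcal/mol at B3LYP-D3(BJ)/def2-TZVP: within that allowance; taken as it is, the barrier at B3LYP-D3(BJ)/def2-SVP misses that at B3LYP-D3(BJ)/def2-TZVP by 0.8 kcal/mol; this step is one of the 363 steps counted.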